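Question: when the nitrile oxide `Br[C:8]#[N+:5][O-:3]` adds across the ring double bond of the bromo enone `O=C1CC[CH:1]=[C:4]1Br`, which of the two orientations has which barrier, and what sets their transition states apart?

Begin with what the drawings show. In the three-atom partner, C8 carries a bromine atom and is triply bonded to N5, which bears the formal positive charge. O3 sits at the other end with the formal negative charge. In the five-membered ring ketone, C4 stands next to the carbonyl carbon and carries a bromine atom, whereas C1 carries only a hydrogen atom and is joined to a ring methylene group. The reacting atoms are thus C8 and O3 on one side, C1 and C4 on the other.

The fork lies in which end meets which. On path 2, C8-C4 forms and O3-C1 forms, giving `O=C1CC[C@H:1]2[O:3][N:5]=[C:8](Br)[C@@:4]12Br`, where both bromine-bearing carbon atoms are neighbours. On path 1, C8-C1 forms and O3-C4 forms, giving `O=C1CC[C@@H:1]2[C:8](Br)=[N:5][O:3][C@:4]12Br`, where O3 and a bromine atom share C4. In either path the reacting atoms make a ring of five atoms at the transition state, and the product holds two fused five-membered rings.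

What would one expect from the structures alone? The forecaster reasoned that the carbonyl group would leave C1 as the electron-poor end of the double bond. It reasoned that the carbon end of the dipole should go to the unsubstituted alkene carbon, and that the oxygen end should go to the carbon next to the carbonyl group. The forecaster argued that bringing C8 with its bromine atom up to C4 would push two bromine atoms close to each other, while the slim oxygen end should reach C4 with ease. The forecaster expected that path 1 would have the lower barrier by a clear margin.

The convention comes before any energy: unless something else is named, an energy here is an electronic energy at ωB97M-V/def2-TZVP on geometries from B3LYP-D3(BJ)/def2-SVP in the gas phase, and a barrier is counted from the separated molecules. On the ranking of the two barriers, the blind forecast that path 1 would have the lower barrier does not hold: the barrier in electronic energy above the separated molecules at ωB97M-V/def2-TZVP//B3LYP-D3(BJ)/def2-SVP in the gas phase on path 1, 11.6 kcal/mol, is higher than that on path 2, 9.6 kcal/mol. As to the size of the gap, the blind forecast of 3.0 kcal/mol for the gap by which path 1 would lie below the other, both barriers taken in electronic energy above the separated molecules at ωB97M-V/def2-TZVP//B3LYP-D3(BJ)/def2-SVP in the gas phase, came out 5.0 kcal/mol too large.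

The verdict of the calculation is that path 2 is favoured over path 1, of the paths computed. Set side by side, the barrier in electronic energy above the separated molecules at ωB97M-V/def2-TZVP//B3LYP-D3(BJ)/def2-SVP in the gas phase of path 2 lies 2.0 kcal/mol below that of path 1.

Now to the transition states themselves, for which one more convention is needed: by bond order is meant the Wiberg bond order in the IAO basis, by charge the IAO charge, at B3LYP-D3(BJ)/def2-SVP. On their position along the path, the transition state is early in both paths. How far have the two new bonds come on path 2? There C8-C4 has made 26% of its change in bond order at the transition state of path 2, and O3-C1 has made 28% of its change in bond order. In the calculation's own ranking, O3-C1 and C8-C4 are about equally far along at the transition state of path 2. On path 1, C8-C1 has made 31% of its change in bond order at the transition state of path 1, and O3-C4 has made 15% of its change in bond order. Accordingly, at the transition state of path 1, O3-C4 is less advanced than C8-C1.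

Next the charges on the reacting atoms. Path 2 shows a charge of -0.30 e on O3 at the transition state of path 2, a charge of -0.15 e on C4 and a charge of -0.06 e on C1. Path 1 shows a charge of -0.28 e on O3 at the transition state of path 1, a charge of -0.12 e on C4 and a charge of -0.12 e on C1. For the carbon end of the dipole, the charge on C8 at the transition state of path 1, -0.13 e, and that at the transition state of path 2, -0.11 e, are about the same.

What of the energy released on ring closure? Here the reaction energy in electronic energy between the separate, relaxed molecules of the two sides at ωB97M-V/def2-TZVP//B3LYP-D3(BJ)/def2-SVP in the gas phase on path 1, -51.3 kcal/mol, and that on path 2, -51.0 kcal/mol, are about the same.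

Finally, the barriers at the level of the geometries: the barrier in electronic energy above the separated molecules at B3LYP-D3(BJ)/def2-SVP in the gas phase on path 1, 5.7 kcal/mol, and that on path 2, 5.0 kcal/mol, are about the same.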